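Question: what is the barrier of the step `O=C(C(F)(F)F)[C:3]1=[CH:12][CH:6]=[CH:8][CH2:4][CH2:5]1.[CH2:13]=[CH2:11]>>O=C(C(F)(F)F)[c:3]1[cH:12][cH:6][cH:8][cH:4][cH:5]1.[CH3:13][CH3:11]`, and how many numbers can one saddle point carry?

The ring of `O=C([C:3]1=[CH:12][CH:6]=[CH:8][CH2:4][CH2:5]1)C(F)(F)F` has six atoms. C3 carries a carbonyl group, and the carbon of that carbonyl bears the trifluoromethyl group. C5 is a methylene carbon bonded directly to C3, and H5 is one of its hydrogens. C4 is the neighbouring methylene carbon, bonded to C5 and to C8, and H4 is one of its hydrogens. C8 is one end of the ring double bond to C6, and C3 is one end of the ring double bond to C12. The partner `[CH2:13]=[CH2:11]` has two equal methylene ends, C13 and C11, with no substituent on either.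

Four bonds to hydrogen are involved. H4-C4 and C5-H5 break, while H4-C13 and H5-C11 form. C13-C11 drops to a single bond. The six-membered ring ends as the benzene ring of `O=C([c:3]1[cH:12][cH:6][cH:8][cH:4][cH:5]1)C(F)(F)F`, with the carbonyl group still on C3, and the partner ends as `CC`.

As drawn, from left to right, this step is a transfer of two hydrogens from a dihydroarene to an alkene, drawn as one step.

How high is the saddle point between these two ends? Does one figure describe it, or does the figure move when the level of theory changes on the same geometries?

To fix the terms, energies are given in electronic energy at ωB97M-V/def2-TZVP//B3LYP-D3(BJ)/def2-SVP in the gas phase, unless something else is named, and a barrier is counted from the separated molecules. On that footing the calculation arrives at a 33.3 kcal/mol barrier in electronic energy above the separated molecules at ωB97M-V/def2-TZVP//B3LYP-D3(BJ)/def2-SVP in the gas phase.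

Now the geometries stay as they are and only the level of theory changes. The barrier in electronic energy above the separated molecules in the gas phase, always with the saddle point and the minima on both sides as optimised at B3LYP-D3(BJ)/def2-SVP, comes to 22.1 kcal/mol at B3LYP-D3(BJ)/def2-SVP, 24.1 kcal/mol at B3LYP-D3(BJ)/6-31G(d), 26.2 kcal/mol at B3LYP-D3(BJ)/def2-TZVP, 29.4 kcal/mol at M06-2X/6-31G(d) and 33.3 kcal/mol at ωB97M-V/def2-TZVP.

Each of these can be set against the level that produced the geometries. Keeping the functional, in electronic energy in the gas phase, the change from B3LYP-D3(BJ)/def2-SVP to B3LYP-D3(BJ)/6-31G(d)//B3LYP-D3(BJ)/def2-SVP raises the barrier, counted from the separated molecules, by 2.0 kcal/mol. Keeping it again, in electronic energy in the gas phase, the change from B3LYP-D3(BJ)/def2-SVP to B3LYP-D3(BJ)/def2-TZVP//B3LYP-D3(BJ)/def2-SVP raises the barrier, counted from the separated molecules, by 4.1 kcal/mol. With a new functional, in electronic energy in the gas phase, the change from B3LYP-D3(BJ)/def2-SVP to M06-2X/6-31G(d)//B3LYP-D3(BJ)/def2-SVP raises the barrier, counted from the separated molecules, by 7.3 kcal/mol.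

Where does the step lead once the saddle point is passed?

The step has a -37.8 kcal/mol reaction energy in electronic energy between the minima at the two ends of the path at ωB97M-V/def2-TZVP//B3LYP-D3(BJ)/def2-SVP in the gas phase. It also has a -40.0 kcal/mol reaction energy in electronic energy between the minima at the two ends of the path at B3LYP-D3(BJ)/def2-SVP in the gas phase.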